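Here is the step on the board: `Br[c:8]1[cH:1][cH:2]o[cH:5]1.O=C1C=CC(=O)[CH:3]=[C:4]1Br>>O=C1C=CC(=O)[C@H:3]2[C@H:5]3O[C@H:2]([CH:1]=[C:8]3Br)[C@@:4]12Br`.

Let us start with what sits on the reacting atoms. In the five-membered ring of `Br[c:8]1[cH:1][cH:2]o[cH:5]1`, C2 and C5 each carry a hydrogen and each stand next to the ring oxygen. The bromine stands on C8, the neighbour of C5, and C1 carries a hydrogen. In `O=C1C=CC(=O)[C:4](Br)=[CH:3]1`, C4 carries a bromine and C3 a hydrogen, and each of the two has a carbonyl carbon as its neighbour in the ring.

The step drawn here, read from left to right, is a Diels-Alder reaction.

We can read the bond changes straight across the arrow. Two bonds form: C4, with its bromine, joins C2 in the new bond C2-C4, and C3, with its hydrogen, joins C5 in the new bond C5-C3. C2-C1 drops to a single bond, C8-C5 drops to a single bond, C4-C3 drops to a single bond, and C1-C8 rises to a double bond.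

The saddle point and the minima on both sides are optimised at B3LYP-D3(BJ)/def2-SVP, and every other level here is a single point on those structures. At the saddle point the reacting atoms form a ring of six atoms, and the arrangement is exo. How high is the barrier on these structures? What does each of the other levels give for this same saddle point?

Here the level is B3LYP-D3(BJ)/def2-SVP in the gas phase, energies are told in electronic energy and a barrier is measured from the separated molecules, save where something else is named. The geometry's own level gives a 12.1 kcal/mol barrier in electronic energy above the separated molecules at B3LYP-D3(BJ)/def2-SVP in the gas phase. Now the single points, one level after another. The first returns an 11.6 kcal/mol barrier in electronic energy above the separated molecules at B3LYP-D3(BJ)/6-31G(d)//B3LYP-D3(BJ)/def2-SVP in the gas phase. The second returns an 11.7 kcal/mol barrier in electronic energy above the separated molecules at PBE0-D3(BJ)/def2-TZVP//B3LYP-D3(BJ)/def2-SVP in the gas phase.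

Now the two ends of the path, with `O=C1C=CC(=O)[C@]2(Br)[C@H]3C=C(Br)[C@H](O3)[C@H]12` on the right. For the geometry's own level we write down a reaction energy that comes to -9.0 kcal/mol in electronic energy between the separate, relaxed molecules of the two sides at B3LYP-D3(BJ)/def2-SVP in the gas phase. The first single point brings a reaction energy that comes to -10.6 kcal/mol in electronic energy between the separate, relaxed molecules of the two sides at B3LYP-D3(BJ)/6-31G(d)//B3LYP-D3(BJ)/def2-SVP in the gas phase. The second brings a reaction energy that comes to -13.7 kcal/mol in electronic energy between the separate, relaxed molecules of the two sides at PBE0-D3(BJ)/def2-TZVP//B3LYP-D3(BJ)/def2-SVP in the gas phase.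

How large is the shift of the barrier at each single point?

With B3LYP-D3(BJ)/def2-SVP as the reference, B3LYP-D3(BJ)/6-31G(d)//B3LYP-D3(BJ)/def2-SVP moves the barrier, counted from the separated molecules, by no more than 0.5 kcal/mol, in electronic energy in the gas phase: the two values count as about the same. With B3LYP-D3(BJ)/def2-SVP as the reference, PBE0-D3(BJ)/def2-TZVP//B3LYP-D3(BJ)/def2-SVP moves the barrier, counted from the separated molecules, by no more than 0.4 kcal/mol, in electronic energy in the gas phase: the two values count as about the same.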